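`C[CH:3]1C([C:8](N)=[O:1])[CH:5]1[NH2:6]`

What happens to the atoms in this step, and how high is its barrier?

Start with the ring of six reacting atoms at the saddle point, O1, H6, N6, C5, C3 and C8, in which the bonds change: `C[CH:3]1C([C:8](N)=[O:1])[CH:5]1[NH2:6]>>[H]/[N:6]=[CH:5]/C1[C:8](N)([OH:1])[CH:3]1C`. The steps classed with this one are steps that start from one molecule, taken from a public data set and computed anew; they share one pattern of bonds with it: a carbon-carbon bond forms, a hydrogen-oxygen bond forms, a carbon-carbon bond breaks, a hydrogen-nitrogen bond breaks, a carbon-nitrogen single bond becomes a double bond and a carbon-oxygen double bond becomes a single bond. Membership goes by the changing bonds and by which of them share an atom, not by what else the molecule bears; the largest member has 10 non-hydrogen atoms.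

The reactant is a three-membered carbon ring with a substituent on each of its corners. C3 bears a methyl group and a hydrogen. C5 bears a hydrogen and the amino group of N6, and H6 is one of the two hydrogens on that nitrogen. The third ring carbon carries no label; it bears a hydrogen and the amide group, whose carbon C8 holds a second amino group and the double-bonded O1.

Now take the changes pair by pair. C5-C3 breaks, and C3-C8 forms. N6-H6 breaks, and O1-H6 forms. C5-N6 rises to a double bond, and C8-O1 drops to a single bond.

What is new in the product is a three-membered ring made of C3, C8 and the unlabelled carbon. C8 now bears an amino group and the hydroxyl group of O1. C5 now stands outside the ring, on the unlabelled carbon, and bears one hydrogen and a double bond to N6, which bears one hydrogen.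

In this class one molecule passes through the saddle point; level, geometries and harmonic frequencies: B3LYP-D3(BJ)/def2-SVP; an ideal gas, 298.15 K, 1 atm; barriers count from the minimum at the reactant end of the path. From electronic to Gibbs free energy a barrier adds three changes: zero-point energy, thermal enthalpy, and entropy times minus the temperature. -2.6 kcal/mol: that is the correction of this step, whose barrier is 54.7 kcal/mol in electronic energy and 52.1 kcal/mol in free energy. Counted over 53 of the class's steps, the correction has a median of -2.5 kcal/mol; the middle four fifths reach from -3.8 kcal/mol to -1.2 kcal/mol; the step told here lies inside that range. To estimate a further step of this class, take 2.5 kcal/mol off its electronic barrier and expect to be within 1.3 kcal/mol, as for at least four in five counted steps. Here: 54.7 kcal/mol less 2.5 kcal/mol leaves 52.2 kcal/mol, against 52.1 kcal/mol computed: 0.1 kcal/mol apart, inside the margin. With the geometries unchanged, a better level, ωB97M-V/def2-TZVP, gives this step an electronic barrier of 62.1 kcal/mol.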